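`CC(C)[N:2]=[N+:7]=[N-:1].COC[C:9]#[N:6]`

The question: when four nitriles each add the same azide to close a tetrazole ring, how high is the barrier in each case, and which other quantity changes along with it?

The one position that varies is the group on C9, the carbon of the cyano group. Four groups are tried there: methoxymethyl, 3,5-difluorophenyl, 3-chlorophenyl and 1,3-dioxolan-2-yl. The other partner stays the same throughout: the azide `CC(C)[N:2]=[N+:7]=[N-:1]`, whose nitrogen N2 carries the isopropyl group and whose chain runs from N2 through N7 to N1. With methoxymethyl on C9 the nitrile is `COCC#N`, and the reaction is drawn as `CC(C)[N:2]=[N+:7]=[N-:1].COC[C:9]#[N:6]>>COC[c:9]1[n:2](C(C)C)[n:7][n:1][n:6]1`.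

Every member follows the same drawing. Two bonds form, N2-C9 and N1-N6. At the transition state the reacting atoms form a ring of five atoms. In each product C9 is bonded to N2 and N6, and the isopropyl group stays on N2.

The varied group is bonded directly to C9, one of the atoms that take up a new bond. As drawn, the members fall into two pairs. In `[N:6]#[C:9]c1cc(F)cc(F)c1` and `[N:6]#[C:9]c1cccc(Cl)c1`, C9 is attached to a benzene ring. The first of these has two fluorine atoms meta to the ring carbon that holds C9, and the second has one chlorine atom meta to it. In the methoxymethyl member, C9 is attached to a methylene carbon that bears one oxygen. In `[N:6]#[C:9]C1OCCO1`, C9 is attached to a ring carbon that bears two oxygens, inside a five-membered ring.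

How high is the barrier in each member? Throughout, energies are given in electronic energy at ωB97M-V/def2-TZVP//B3LYP-D3(BJ)/def2-SVP in the gas phase and a barrier is counted from the separated molecules, unless something else is named. The calculation places the members in rising order of the barrier in electronic energy above the separated molecules at ωB97M-V/def2-TZVP//B3LYP-D3(BJ)/def2-SVP in the gas phase: the 1,3-dioxolan-2-yl member, 20.9 kcal/mol; the methoxymethyl member, 22.4 kcal/mol; the 3,5-difluorophenyl member, 23.6 kcal/mol, and the 3-chlorophenyl member, 24.3 kcal/mol, about the same. That series spans a range of 3.4 kcal/mol between the lowest and the highest value of the barrier in electronic energy above the separated molecules at ωB97M-V/def2-TZVP//B3LYP-D3(BJ)/def2-SVP in the gas phase in the series. Beside it stands a range of 4.6 kcal/mol between the lowest and the highest value of the barrier in electronic energy above the separated molecules at B3LYP-D3(BJ)/def2-SVP in the gas phase in the series.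

What do the transition states look like? To judge how far the new bonds have come, note that bond orders are Wiberg bond orders in the IAO basis, at B3LYP-D3(BJ)/def2-SVP. The transition state is early in all four members. Which distances does each saddle point have for the two new bonds? The optimised structures come in rising order of the length of N1-N6 at the transition state: the 3-chlorophenyl member, 2.12 Å, and the 3,5-difluorophenyl member, 2.13 Å, and the methoxymethyl member, 2.14 Å, about the same; the 1,3-dioxolan-2-yl member, 2.18 Å. For N2-C9, the structures have N2-C9 at 1.89 Å at the transition state of the 1,3-dioxolan-2-yl member and N2-C9 at 1.91 Å at the transition state of the methoxymethyl member. The two members with a benzene ring on C9 have N2-C9 at 1.92 Å at the transition state of the 3-chlorophenyl member and N2-C9 at 1.92 Å at the transition state of the 3,5-difluorophenyl member.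

How do those distances read in bond order? In the member with two oxygens on the neighbouring carbon, N2-C9 has covered 33% of the way to its product bond order at the transition state of the 1,3-dioxolan-2-yl member, and N1-N6 has covered 24% of the way to its product bond order. With chlorine on the benzene ring, N2-C9 has covered 33% of the way to its product bond order at the transition state of the 3-chlorophenyl member, and N1-N6 has covered 26% of the way to its product bond order.

Now the reaction energies, from the separate molecules to each tetrazole. The computed values run in rising order of the reaction energy in electronic energy between the separate, relaxed molecules of the two sides at ωB97M-V/def2-TZVP//B3LYP-D3(BJ)/def2-SVP in the gas phase: the 1,3-dioxolan-2-yl member, -38.3 kcal/mol; the methoxymethyl member, -36.7 kcal/mol; the 3,5-difluorophenyl member, -34.7 kcal/mol, and the 3-chlorophenyl member, -34.3 kcal/mol, about the same.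

Does the reaction energy go along with the barrier here?

Among the four members, in every pair that differs in both, the lower barrier in electronic energy above the separated molecules at ωB97M-V/def2-TZVP//B3LYP-D3(BJ)/def2-SVP in the gas phase goes with the lower reaction energy between the separate, relaxed molecules of the two sides.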